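In the step `COC(=O)[C:2]1=[C:1](C=O)[C@@H:7]2O[C@H:4]1[CH:3]=[CH:6]2>>COC(=O)[C:2]#[C:1]C=O.o1[cH:7][cH:6][cH:3][cH:4]1`, read from left to right, which bonds break, which change their order, and how high is the barrier?

The step drawn here, read from left to right, is a retro-Diels-Alder loss of an alkyne from a 7-oxanorbornadiene to a furan.

C7-C1 and C4-C2 are the two bonds that break, and no bond forms between atoms that are unbonded in the reactant. Both of these bonds belong to the reactant `COC(=O)[C:2]1=[C:1](C=O)[C@H:7]2[CH:6]=[CH:3][C@@H:4]1O2`, a bicycle with six carbon atoms and one oxygen atom in its skeleton. C7 and C4 are its bridgeheads, and each bears one hydrogen. Three bridges join them: the oxygen atom alone, the pair C1 and C2, and the pair C6 and C3. The six carbon atoms form a six-membered ring, and the oxygen spans it between C7 and C4, which gives two five-membered rings, each holding the oxygen. C2-C1 is a double bond between two carbon atoms that bear no hydrogen: C1 carries the formyl group and is bonded to C7, while C2 carries the methyl ester group and is bonded to C4. C6-C3 is the second double bond of the reactant, and C6 and C3 each bear one hydrogen. The two bonds that break therefore differ in their outer atom: C7-C1 ends at the carbon with the formyl group, C4-C2 at the carbon with the ester group.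

Two molecules stand on the right. In the furan `[cH:3]1[cH:6][cH:7]o[cH:4]1`, a five-membered ring of the oxygen, C7, C6, C3 and C4, C7-C6 and C3-C4 rise to double bonds and C6-C3 drops to a single bond, and each of the four ring carbons bears one hydrogen. In the alkyne `COC(=O)[C:2]#[C:1]C=O`, C2-C1 rises to a triple bond, with the formyl group on C1 and the methyl ester group on C2.

B3LYP-D3(BJ)/def2-SVP for energies, geometries and harmonic frequencies alike, an ideal gas at 298.15 K and 1 atm; in this class one molecule passes through the saddle point, and barriers count from the reactant at its lowest located minimum.

The Gibbs free energy of activation is the electronic barrier plus the changes in zero-point energy and thermal enthalpy, plus the entropy term, which is minus the temperature times the change in entropy.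

A correction of -3.7 kcal/mol leads from 33.8 kcal/mol in electronic energy to 30.1 kcal/mol in free energy.

By itself the entropy term is -1.7 kcal/mol: on one molecule's way to the saddle point, translation and nearly all rotation stay as they were.

Over 196 counted reactions of the class: a median of -3.8 kcal/mol, -4.4 kcal/mol to -3.0 kcal/mol for four in five; here it lies inside that range.

Taking 3.8 kcal/mol off the electronic barrier of each of these reactions gave the one in free energy to within 0.8 kcal/mol in at least four cases in five: the margin to keep.

What the median correction gives here, 30.0 kcal/mol, misses the computed 30.1 kcal/mol by 0.1 kcal/mol: inside the margin. With the geometries unchanged, a better level, ωB97M-V/def2-TZVP, gives this step an electronic barrier of 41.3 kcal/mol.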